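Note to self: start with the groups at the reacting atoms, all read off `COC(=O)[c:8]1c(=O)o[cH:1][cH:5][cH:7]1.O=C(C(F)(F)F)[CH:6]=[CH2:4]>>COC(=O)[C@@:8]12C(=O)O[C@@H:1]([CH:5]=[CH:7]1)[CH2:4][C@H:6]2C(=O)C(F)(F)F`. As drawn, from left to right, this step is a Diels-Alder reaction of a 2-pyrone with an alkene. On the left stands the pyrone, a six-membered ring holding one ring oxygen and a lactone carbonyl. C8 carries the methyl ester group and is bonded to the lactone carbonyl carbon; C7, its other ring neighbour, carries a hydrogen. C1 carries a hydrogen and is bonded to the ring oxygen on one side and to C5 on the other. The second molecule is a trifluoromethyl vinyl ketone. Its alkene carbon C6 carries one hydrogen and the carbonyl group with the trifluoromethyl group on it; C4 is the methylene end. The right side is one molecule, a bicyclic lactone. Two bonds form: C8-C6 and C1-C4. C8 and C1 are now the bridgeheads, joined by three two-atom bridges: the lactone carbonyl carbon with the ring oxygen, C7 with C5, and C6 with C4. C7-C5 rises to a double bond. C8-C7 drops to a single bond, as does C5-C1. C6-C4 drops to a single bond. In the product C8 has four carbon neighbours: the ester carbon, the lactone carbonyl carbon, C7 and C6. C1 bears a hydrogen, the ring oxygen, C5 and C4. C6 bears a hydrogen, the ketone carbonyl carbon, C8 and C4. C4 is a ring methylene between C1 and C6. The comparison is of electronic energies in the gas phase; a reaction energy is the difference between the separate, relaxed molecules of the two sides; the geometries come from B3LYP-D3(BJ)/def2-SVP and stay the same at both levels. At B3LYP/def2-SVP this step's reaction energy is -14.6 kcal/mol; at B3LYP-D3(BJ)/def2-SVP it is -25.9 kcal/mol; the shift is -11.3 kcal/mol. In this class, with 317 steps counted, the median shift is -10.4 kcal/mol, with eight of ten between -12.2 kcal/mol and -8.8 kcal/mol; this step, one of those counted, lies inside that span. As to a further step of the class, the reaction energy at B3LYP-D3(BJ)/def2-SVP is estimated as the one at B3LYP/def2-SVP less 10.4 kcal/mol; 1.8 kcal/mol is the margin, as far as that span reaches from the median; it is the shift's spread that the margin measures: how near either level comes to the true value is another matter. On this step: -14.6 kcal/mol less 10.4 kcal/mol gives -25.0 kcal/mol; the calculation at B3LYP-D3(BJ)/def2-SVP has -25.9 kcal/mol; the difference, 0.9 kcal/mol, is inside the margin.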